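Draw the two partners and look at the ends of the diene. In the fluoro member the diene is `[CH2:6]=[CH:7]/[CH:1]=[CH:3]/F`: a fluorine sits on the end carbon C3, and the other end, C6, is a bare methylene. In the methoxy member the diene is `[CH2:6]=[CH:7]/[CH:1]=[CH:3]/OC`, with a methoxy group on that same C3. Both members use the same bromoquinone, `O=C1[CH:5]=[CH:4]C(=O)C(Br)=C1`. Its reacting double bond joins C4 and C5, two ring carbons that carry only hydrogen, each next to a carbonyl carbon, and the bromine sits on the other ring double bond. Two bonds form, C6-C5 and C3-C4, and the reacting atoms make a ring of six atoms on an exo approach. C7-C1 rises to a double bond, while C1-C3, C6-C7 and C5-C4 each drop to a single bond. The group that varies sits directly on an atom that gains a bond.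

The forecaster reasoned that the electron-poor quinone would draw density from the diene. It reasoned that a methoxy group would push density along the diene towards C6 and would make the whole diene much more reactive. It thought that a fluoro group would leave the diene roughly like the parent diene. The forecaster expected the methoxy member to have the lower barrier. The forecaster also guessed a figure for the gap between the two barriers.

Barriers are counted from the separated molecules; unless something else is named they are given in electronic energy, in the gas phase, at ωB97M-V/def2-TZVP//B3LYP-D3(BJ)/def2-SVP. The blind forecast that the methoxy member would have the lower barrier holds: the barrier in electronic energy above the separated molecules at ωB97M-V/def2-TZVP//B3LYP-D3(BJ)/def2-SVP in the gas phase for the fluoro member, 16.5 kcal/mol, is higher than that for the methoxy member, 14.0 kcal/mol. As for the size of the gap, the blind forecast of 6.0 kcal/mol for the gap by which the methoxy member would lie below the other, both barriers taken in electronic energy above the separated molecules at ωB97M-V/def2-TZVP//B3LYP-D3(BJ)/def2-SVP in the gas phase, came out 3.5 kcal/mol too large. Read from one member to the other, the barrier in electronic energy above the separated molecules at ωB97M-V/def2-TZVP//B3LYP-D3(BJ)/def2-SVP in the gas phase of the fluoro member lies 2.5 kcal/mol above that of the methoxy member.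

Now to the transition states. The bond to ask about at the carbon bearing the varied group is C3-C4. C3-C4 at the transition state of the methoxy member, 2.46 Å, is longer than that bond at the transition state of the fluoro member, 2.33 Å. At the other end of the diene the bond is C6-C5, and C6-C5 at the transition state of the fluoro member, 2.18 Å, is longer than that bond at the transition state of the methoxy member, 2.06 Å. Within the fluoro member, C6-C5 at the transition state of the fluoro member, 2.18 Å, is shorter than C3-C4, 2.33 Å. Within the methoxy member, C6-C5 at the transition state of the methoxy member, 2.06 Å, is shorter than C3-C4, 2.46 Å.

Bond orders are Wiberg bond orders in the IAO basis, at B3LYP-D3(BJ)/def2-SVP. How far have the two forming bonds come by this point? The mean share of their change in bond order that the two forming bonds have made at the transition state of the methoxy member, 36%, and that at the transition state of the fluoro member, 34%, are about the same. The transition state is early in both members. At the transition state of the methoxy member, C3-C4 is less advanced than C6-C5. How evenly do the two bonds form? The synchronicity at the transition state of the methoxy member, 0.69, is smaller than that at the transition state of the fluoro member, 0.89.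

At the end of the step stand the products `O=C1C(Br)=CC(=O)[C@H]2CC=C[C@H](F)[C@@H]12` and `CO[C@H]1C=CC[C@@H]2C(=O)C=C(Br)C(=O)[C@H]12`. For these two, the reaction energy in electronic energy between the separate, relaxed molecules of the two sides at ωB97M-V/def2-TZVP//B3LYP-D3(BJ)/def2-SVP in the gas phase for the fluoro member, -45.5 kcal/mol, is lower than that for the methoxy member, -39.5 kcal/mol. The barrier in electronic energy above the separated molecules at B3LYP-D3(BJ)/def2-SVP in the gas phase for the fluoro member, 9.7 kcal/mol, is higher than that for the methoxy member, 6.6 kcal/mol.

And the C6-C5 distance at the transition state: does it go along with the barrier?

In this pair the lower barrier in electronic energy above the separated molecules at ωB97M-V/def2-TZVP//B3LYP-D3(BJ)/def2-SVP in the gas phase goes with the shorter C6-C5 distance at the transition state.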